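Notes to self on the hydrogen shift in `Cc1ccn(C)n1`. The forecaster could see the two drawn structures, the list of bonds that change, and the method and medium to be used. It could see no energy, no distance and no bond order from the calculation.

What the drawing says: `Cc1n[n:5](C)[cH:9][cH:4]1>>CC1=[C+:4][CH2:9][N:5](C)[N-]1`. H4 sits on the ring carbon C4 in the reactant and on the neighbouring ring carbon C9 in the product. C9 is the carbon bonded to N5, the nitrogen that carries a methyl group. C4-H4 breaks and C9-H4 forms. C9 already has one hydrogen, so it ends as a ring carbon with two hydrogens. As drawn, the product `CC1=[C+:4][CH2:9][N:5](C)[N-]1` has a formal positive charge on C4 and a formal negative charge on the nitrogen without a methyl group. The reacting atoms C4, C9 and H4 form a ring of three atoms at the transition state.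

Now the forecaster's reasoning. The forecaster reasoned that the ring would give up its cyclic stabilisation in this step. It reasoned that the charge-separated product should lie very high above the neutral reactant. The forecaster thought that the two methyl groups could offset only a trace of that cost. The forecaster argued that a three-centre bridge across a ring edge would carry a penalty of its own, and that this penalty would come on top of the energy of the product. From this it expected a very high barrier. The forecaster inferred that a transition state leading to such a high product should look like that product. H4 was expected to be past the midpoint of its journey, with C4-H4 expected to be clearly stretched. C9-H4 was expected to be close to an ordinary single bond, so the bridge would be lopsided.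

On to the calculation, geometry to begin with. At the start the calculation gives a C4-H4 distance of 1.09 Å at the reactant end of the path, and at the other side a C9-H4 distance of 1.11 Å at the product end of the path. For the bridge itself, C4-H4 at the transition state, 1.54 Å, is longer than C9-H4, 1.18 Å. The saddle point has a single imaginary frequency of 701i cm-1. As for the motion in that mode, of the stretching of the two forming and breaking bonds in the imaginary mode, C4-H4 makes up 90%.

A convention before the bond orders: by bond order is meant the Wiberg bond order in the IAO basis, by charge the IAO charge, at B3LYP-D3(BJ)/def2-SVP. The calculation finds C9-H4 with a bond order of 0.66 at the transition state and C4-H4 with a bond order of 0.24. The two ring bonds at C9 are worth noting as well: the calculation gives C9-C4 with a bond order of 1.17 and N5-C9 with a bond order of 1.06. On overall progress, on average the two forming and breaking bonds stand at 74% of their change in bond order. On the sequence, C4-H4 and C9-H4 are about equally far along at the transition state. For the migrating hydrogen the calculation gives 0.14 e on H4 at the reactant end of the path and then 0.24 e on H4 at the transition state.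

Then the energies, with their convention: energies are given in electronic energy at ωB97M-V/def2-TZVP//B3LYP-D3(BJ)/def2-SVP in the gas phase, unless something else is named, and a barrier is counted from the minimum at the reactant end of the path. The calculation gives a reaction energy of 76.7 kcal/mol in electronic energy between the minima at the two ends of the path at ωB97M-V/def2-TZVP//B3LYP-D3(BJ)/def2-SVP in the gas phase. The climb comes out as a barrier of 80.1 kcal/mol in electronic energy above the minimum at the reactant end of the path at ωB97M-V/def2-TZVP//B3LYP-D3(BJ)/def2-SVP in the gas phase. About the profile, the path has a single stage.

Verdicts, item by item. On the position of the saddle point: the blind forecast that the transition state would be late holds: the saddle point is late. On the forming bond: the blind forecast of 1.24 Å for C9-H4 at the transition state came out 0.06 Å too long, which counts as a hit. On the breaking bond: the forecast of 1.38 Å for C4-H4 came out 0.16 Å too short. On the energy: the blind forecast of 72.0 kcal/mol for the barrier in electronic energy above the minimum at the reactant end of the path at ωB97M-V/def2-TZVP//B3LYP-D3(BJ)/def2-SVP in the gas phase came out 8.1 kcal/mol too low.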